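I start with what is drawn: `CCC(=O)[C:9]1=[CH:5][CH:8]=[CH:2][CH2:4][S:6]1>>CCC(=O)[C:9](/[CH:5]=[CH:8]\[CH:2]=[CH2:4])=[S:6]`. That is the propanoyl member. The methoxycarbonyl member starts from `COC(=O)[C:9]1=[CH:5][CH:8]=[CH:2][CH2:4][S:6]1`. The ring has six atoms, five carbons and one sulfur. The group on C9 is what differs: a ketone chain in one member, an ester group in the other. C9 is bonded to S6, and S6-C4 breaks. The group therefore sits next to an atom that loses a bond, and C9 keeps all its sigma bonds. I commit to the drawn changes before any number. S6-C9 rises to a double bond. C5-C9 drops to a single bond. C8-C5 rises to a double bond. C2-C8 drops to a single bond. C4-C2 rises to a double bond.

Now the forecast from the structures. The forecaster mistakenly reasoned that the sulfur lone pair would push density through the C9-C5 double bond into the acyl group; sulfur and that group are both on C9, so the density goes toward C5 instead. It reasoned that a ketone should pull harder than an ester, since the ester oxygen would feed its own carbonyl. The propanoyl group should then stabilize the closed reactant more. The forecaster expected that supposed push-pull stabilization to fade at the transition state. The forecaster concluded that the stronger acceptor would have the higher barrier. The forecaster expected the methoxycarbonyl member to have the lower barrier, and it guessed a size for the gap.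

Energies are given in electronic energy at ωB97M-V/def2-TZVP//B3LYP-D3(BJ)/def2-SVP in the gas phase and a barrier is counted from the reactant at its lowest located minimum, unless something else is named. The blind forecast that the methoxycarbonyl member would have the lower barrier does not hold: the barrier in electronic energy above the reactant at its lowest located minimum at ωB97M-V/def2-TZVP//B3LYP-D3(BJ)/def2-SVP in the gas phase for the propanoyl member, 33.2 kcal/mol, is lower than that for the methoxycarbonyl member, 35.8 kcal/mol. On the size of the gap, the blind forecast of 1.2 kcal/mol for the gap by which the methoxycarbonyl member would lie below the other, both barriers taken in electronic energy above the reactant at its lowest located minimum at ωB97M-V/def2-TZVP//B3LYP-D3(BJ)/def2-SVP in the gas phase, came out 3.8 kcal/mol too large. Across the swap on C9, the barrier in electronic energy above the reactant at its lowest located minimum at ωB97M-V/def2-TZVP//B3LYP-D3(BJ)/def2-SVP in the gas phase of the propanoyl member lies 2.6 kcal/mol below that of the methoxycarbonyl member.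

I turn to the two transition states. The bond orders are of Wiberg's kind, in the IAO basis and the charges are IAO charges, at B3LYP-D3(BJ)/def2-SVP. The breaking bond has two ends, and I ask about them one at a time. S6 is the end bonded to C9, the carbon with the group. I take S6 now. The charge on S6 at the transition state of the methoxycarbonyl member, -0.01 e, is more positive than that at the transition state of the propanoyl member, -0.04 e. C4 is the other end, separated from C9 by three ring atoms along the carbon chain. The charge on C4 at the transition state of the methoxycarbonyl member, -0.21 e, and that at the transition state of the propanoyl member, -0.21 e, are about the same.

Where on the path does each transition state stand? The transition state is late in both members. Where does the step end? The reaction energy in electronic energy between the reactant and the product, each at its lowest located minimum at ωB97M-V/def2-TZVP//B3LYP-D3(BJ)/def2-SVP in the gas phase for the propanoyl member, 22.8 kcal/mol, is lower than that for the methoxycarbonyl member, 25.3 kcal/mol. One check remains. The barrier in electronic energy above the reactant at its lowest located minimum at B3LYP-D3(BJ)/def2-SVP in the gas phase for the methoxycarbonyl member, 28.5 kcal/mol, is higher than that for the propanoyl member, 26.2 kcal/mol.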